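Which bonds change in the step `C[C:4](=[CH2:3])[CH:2](N)[NH:6]C>>C[C:4]1([NH:6]C)[CH2:3][CH:2]1N`, what correction does its barrier take, and what margin does that leave for a further step of its class? As drawn, the reactant is an open chain in which C2 carries a hydrogen, an amino group and N6, and stands next to C4. N6 is the nitrogen of a methylamino group, and C4 carries a methyl group and the double bond to the methylene end C3. In this step, as in every member of its class, a carbon-carbon bond forms, a carbon-nitrogen bond forms, a carbon-nitrogen bond breaks and a carbon-carbon double bond becomes a single bond; the members are steps that start from one molecule, all from two public data sets and recomputed here. For the class it counts which bonds change and which of them share an atom, nothing else in the molecule; no member has more than 10 non-hydrogen atoms. Two of the changing bonds meet at C3: C4-C3 drops to a single bond, and C2-C3 forms between the methylene end and the carbon that bears the amino group. N6 changes partner in the same step: C2-N6 breaks and N6-C4 forms, which hands the methylamino group from C2 to C4. At the saddle point the reacting atoms C2, C3, C4 and N6 form a ring of four atoms. The product holds a new ring of three carbons, C2, C3 and C4, with C4 now bearing the methyl and methylamino groups, C2 the amino group and a hydrogen, and C3 two hydrogens. In this class one molecule passes through the saddle point; its barriers here are measured from the minimum at the reactant end of the path, at B3LYP-D3(BJ)/def2-SVP, gas phase, on that level's own geometries and harmonic frequencies. Zero-point energy is what a molecule's vibrations keep at absolute zero; a barrier takes in its change from starting point to saddle point. A correction of -4.5 kcal/mol leads from this step's barrier of 74.2 kcal/mol in electronic energy to 69.7 kcal/mol with zero-point energy. Among 180 steps of this class the correction runs from -3.8 kcal/mol to -1.2 kcal/mol in four cases of five, with -2.0 kcal/mol as its median; the step told here lies under that range. With 2.0 kcal/mol taken off, the electronic barrier met the barrier with zero-point energy within 1.8 kcal/mol in at least four of five counted steps; the same serves for a further step of the class. For this step the median correction gives 72.2 kcal/mol, the computed barrier 69.7 kcal/mol: a gap of 2.5 kcal/mol, outside the margin.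

How often such an estimate holds was counted on some computed cases of the class; for further cases it may hold less often.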